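The ring of reacting atoms at the saddle point of `Br[C:4]([CH:7]=[CH2:6])=[CH2:2].COC(OC)[CH:8]=[O:9]>>COC(OC)[C@@H:8]1[CH2:6][CH:7]=[C:4](Br)[CH2:2][O:9]1` has six atoms, and a careful reader wants them named: C2, C4, C7, C6, C8 and O9. As drawn, from left to right, this step is a hetero-Diels-Alder reaction of a diene with a heterodienophile.

What can be settled from the drawing alone? C2 and C6 are the two ends of the diene, and C4 carries the bromine. C8 and O9 are the carbon and oxygen of the aldehyde group, and C8 also carries the dimethoxymethyl group. Which bonds must change? Two bonds form. C6-C8 forms, and C2-O9 forms. C7-C4 rises to a double bond. C6-C7 drops to a single bond, C4-C2 drops to a single bond, and C8-O9 drops to a single bond. The transition state is endo, with the dimethoxymethyl group as the reference group.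

Where do the geometries come from? The saddle point and the minima on both sides were optimised at B3LYP-D3(BJ)/def2-SVP, and every other level below is a single point on those geometries. That leaves questions the drawing cannot answer. How far does each level stand from the level of the geometry? How high is the barrier at each one? What is the reaction energy at each?

Every number needs its terms named, and here unless something else is named, barriers are counted from the separated molecules and given in electronic energy, in the gas phase, at B3LYP-D3(BJ)/def2-SVP.

What does the dispersion term contribute to the barrier? At B3LYP-D3(BJ)/def2-SVP, in electronic energy, the D3(BJ) dispersion term lowers the barrier, counted from the separated molecules, by 9.5 kcal/mol. What does a change of basis set do, with the functional and the dispersion term kept? In electronic energy in the gas phase, the change from B3LYP-D3(BJ)/def2-SVP to B3LYP-D3(BJ)/def2-TZVP//B3LYP-D3(BJ)/def2-SVP raises the barrier, counted from the separated molecules, by 5.7 kcal/mol. And what does a different functional on that same basis set do? In electronic energy in the gas phase, the change from B3LYP-D3(BJ)/def2-SVP to ωB97M-V/def2-TZVP//B3LYP-D3(BJ)/def2-SVP raises the barrier, counted from the separated molecules, by 6.9 kcal/mol. One level remains, with another functional and another basis set again. In electronic energy in the gas phase, the change from B3LYP-D3(BJ)/def2-SVP to M06-2X/6-31G(d)//B3LYP-D3(BJ)/def2-SVP raises the barrier, counted from the separated molecules, by 2.4 kcal/mol.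

A shift leaves the height itself unstated, so a sceptic still has to ask for each barrier by name, in the same order. The calculation gives the step a barrier that comes to 13.8 kcal/mol above the separated molecules, in electronic energy at B3LYP-D3(BJ)/def2-SVP in the gas phase. What stands there once the dispersion term is taken away? The computed figure is a barrier that comes to 23.3 kcal/mol above the separated molecules, in electronic energy at B3LYP/def2-SVP//B3LYP-D3(BJ)/def2-SVP in the gas phase. Next comes a barrier that comes to 19.5 kcal/mol above the separated molecules, in electronic energy at B3LYP-D3(BJ)/def2-TZVP//B3LYP-D3(BJ)/def2-SVP in the gas phase. Then comes a barrier that comes to 20.7 kcal/mol above the separated molecules, in electronic energy at ωB97M-V/def2-TZVP//B3LYP-D3(BJ)/def2-SVP in the gas phase. The remaining entry is a barrier that comes to 16.2 kcal/mol above the separated molecules, in electronic energy at M06-2X/6-31G(d)//B3LYP-D3(BJ)/def2-SVP in the gas phase.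

What about the two ends of the step, the separate reactants and the product? Each level has its own value here too, and the same order serves. The computed step has a -33.0 kcal/mol reaction energy between the separate, relaxed molecules of the two sides, in electronic energy at B3LYP-D3(BJ)/def2-SVP in the gas phase. The entry for the same level with the dispersion term taken away is a -26.9 kcal/mol reaction energy between the separate, relaxed molecules of the two sides, in electronic energy at B3LYP/def2-SVP//B3LYP-D3(BJ)/def2-SVP in the gas phase. Next comes a -24.6 kcal/mol reaction energy between the separate, relaxed molecules of the two sides, in electronic energy at B3LYP-D3(BJ)/def2-TZVP//B3LYP-D3(BJ)/def2-SVP in the gas phase. Then comes a -32.3 kcal/mol reaction energy between the separate, relaxed molecules of the two sides, in electronic energy at ωB97M-V/def2-TZVP//B3LYP-D3(BJ)/def2-SVP in the gas phase. The remaining entry is a -39.3 kcal/mol reaction energy between the separate, relaxed molecules of the two sides, in electronic energy at M06-2X/6-31G(d)//B3LYP-D3(BJ)/def2-SVP in the gas phase.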